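Which bonds have to be made and broken in this step, and how high is its barrier: `CO[C:6]1=[CH:8]C[CH:1]=[CH:3]1.N#C[C:9]#[C:4]C#N>>CO[C:6]1=[CH:3][C@@H:1]2C[C@H:8]1[C:9](C#N)=[C:4]2C#N`?

As drawn, from left to right, this step is a Diels-Alder reaction with an alkyne as the dienophile.

Let us take the bonds one at a time. Two bonds have to be made: C8-C9 and C1-C4. No bond breaks outright; the other four bonds that change stay in place and change their order. C6-C3, a single bond in the ring of the diene, rises to a double bond. C8-C6 and C3-C1, the two double bonds of that ring, each drop to a single bond. C9-C4, the triple bond of the alkyne, becomes a double bond.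

Now look at what these atoms carry. The diene is `CO[C:6]1=[CH:8]C[CH:1]=[CH:3]1`, a five-membered ring of carbon atoms. The diene chain runs C8, C6, C3, C1, and an unlabelled methylene carbon closes the ring between C1 and C8. C6 carries a methoxy group and no hydrogen, while C8, C3 and C1 each carry one hydrogen. C8 and C1 are the two ends of the chain, and they are the atoms that take up the new bonds. The dienophile is `N#C[C:9]#[C:4]C#N`: C9 and C4 are its two alkyne carbons, and each carries one cyano group. At the saddle point the reacting atoms C8, C9, C4, C1, C3 and C6 form a ring of six atoms.

The product, `CO[C:6]1=[CH:3][C@@H:1]2C[C@H:8]1[C:9](C#N)=[C:4]2C#N`, holds a new six-membered ring of carbon atoms, and the methylene carbon spans it as a bridge between C1 and C8. C1 and C8 each now bear that bridge, one hydrogen and a bond to a cyano-bearing carbon.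

Counted from the separated molecules: electronic energies, gas phase, geometries from B3LYP-D3(BJ)/def2-SVP throughout.

From B3LYP/def2-SVP to B3LYP-D3(BJ)/def2-SVP this step's barrier goes from 13.4 kcal/mol to 4.2 kcal/mol: by -9.2 kcal/mol.

Its class, 78 steps computed alike, has a median of -8.5 kcal/mol for that change, with eight of ten from -9.8 kcal/mol to -7.3 kcal/mol: this step lies inside that span.

For a next step of this class computed alike: add the class's median to the barrier at B3LYP/def2-SVP and allow for 1.3 kcal/mol: so near the sum came to the barrier at B3LYP-D3(BJ)/def2-SVP in eight of ten or more of these steps.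

For this step the sum is 4.9 kcal/mol and the barrier at B3LYP-D3(BJ)/def2-SVP 4.2 kcal/mol: 0.7 kcal/mol apart, within the allowance.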